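Look at the bonds that have to be made in `CC[C:5](C)=[C:2]=O.CCC(C)=[C:3]=[O:8]>>CC/C(C)=[C:3]1/[C@:5](C)(CC)[C:2](=O)[O:8]1`: C5-C3 forms, and C2-O8 forms. What else changes? C5-C2 drops to a single bond, and C3-O8 drops to a single bond. The two molecules on the left are the same ketene, each with a methyl and an ethyl group on its end carbon. From one of them come C5, that substituted end carbon, and C2, its carbonyl carbon. From the other come C3, its carbonyl carbon, and O8, its oxygen. What does C3 keep? It keeps its double bond to the carbon with the ethyl and methyl groups, and you find that double bond outside the ring of the product. The product as drawn holds a four-membered ring. Going round it, you pass C3, C5, C2 and O8.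

As drawn, from left to right, this step is a [2+2] cycloaddition of two ketenes to a 4-alkylidene beta-lactone (the diketene type).

Where do the structures come from? The saddle point and the minima on both sides were optimised at B3LYP-D3(BJ)/def2-SVP in gas phase, and every other level you meet here is a single point on those geometries. Now the open questions. How high is the barrier at that level? How far does the number differ from level to level, and what becomes of the reaction energy?

Unless something else is named, an energy here is an electronic energy at B3LYP-D3(BJ)/def2-SVP in the gas phase, and a barrier is counted from the separated molecules. For this step the calculation gives a 21.1 kcal/mol barrier in electronic energy above the separated molecules at B3LYP-D3(BJ)/def2-SVP in the gas phase. The step as a whole comes to a reaction energy of -36.4 kcal/mol in electronic energy between the separate, relaxed molecules of the two sides at B3LYP-D3(BJ)/def2-SVP in the gas phase.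

What does the dispersion term contribute? Take it away and you have a 29.0 kcal/mol barrier in electronic energy above the separated molecules at B3LYP/def2-SVP//B3LYP-D3(BJ)/def2-SVP in the gas phase. For the whole step there is a reaction energy of -29.3 kcal/mol in electronic energy between the separate, relaxed molecules of the two sides at B3LYP/def2-SVP//B3LYP-D3(BJ)/def2-SVP in the gas phase. At B3LYP-D3(BJ)/def2-SVP, in electronic energy, the D3(BJ) dispersion term lowers the barrier, counted from the separated molecules, by 8.0 kcal/mol.

How high is the barrier with a different functional and a different basis set at once? On those geometries you get a 23.1 kcal/mol barrier in electronic energy above the separated molecules at M06-2X/6-311+G(d,p)//B3LYP-D3(BJ)/def2-SVP in the gas phase. Beside it stands a reaction energy of -35.7 kcal/mol in electronic energy between the separate, relaxed molecules of the two sides at M06-2X/6-311+G(d,p)//B3LYP-D3(BJ)/def2-SVP in the gas phase. Going from B3LYP-D3(BJ)/def2-SVP to M06-2X/6-311+G(d,p)//B3LYP-D3(BJ)/def2-SVP, in electronic energy in the gas phase, raises the barrier, counted from the separated molecules, by 2.0 kcal/mol.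

Keep that functional, change the basis set, and on the same geometries you find a 24.7 kcal/mol barrier in electronic energy above the separated molecules at M06-2X/def2-TZVP//B3LYP-D3(BJ)/def2-SVP in the gas phase. With it comes a reaction energy of -34.7 kcal/mol in electronic energy between the separate, relaxed molecules of the two sides at M06-2X/def2-TZVP//B3LYP-D3(BJ)/def2-SVP in the gas phase. Going from B3LYP-D3(BJ)/def2-SVP to M06-2X/def2-TZVP//B3LYP-D3(BJ)/def2-SVP, in electronic energy in the gas phase, raises the barrier, counted from the separated molecules, by 3.6 kcal/mol.

One level remains, and on the same geometries it brings a 20.5 kcal/mol barrier in electronic energy above the separated molecules at PBE0-D3(BJ)/def2-TZVP//B3LYP-D3(BJ)/def2-SVP in the gas phase. For the whole step you have a reaction energy of -38.6 kcal/mol in electronic energy between the separate, relaxed molecules of the two sides at PBE0-D3(BJ)/def2-TZVP//B3LYP-D3(BJ)/def2-SVP in the gas phase. Going from B3LYP-D3(BJ)/def2-SVP to PBE0-D3(BJ)/def2-TZVP//B3LYP-D3(BJ)/def2-SVP, in electronic energy in the gas phase, moves the barrier, counted from the separated molecules, by 0.6 kcal/mol, which counts as about the same.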